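`CC[C:4]#[N+:8][CH2-:1].N#CC[N:6]=[CH2:5]`

An ethyl group sits on C4 and a cyanomethyl group on N6, while C1 and C5 are methylene ends that carry hydrogens alone: `CC[C:4]#[N+:8][CH2-:1].N#CC[N:6]=[CH2:5]>>CC[C:4]1=[N:8][CH2:1][N:6](CC#N)[CH2:5]1`.

As drawn, from left to right, this step is a 1,3-dipolar cycloaddition of a nitrile ylide to an imine.

What is each molecule on the left? The ylide `CC[C:4]#[N+:8][CH2-:1]` has C4 triply bonded to N8, and N8 singly bonded to C1. N8 bears the formal positive charge and C1 the formal negative charge. The imine `N#CC[N:6]=[CH2:5]` has N6 doubly bonded to C5, and the cyano group lies at the far end of the substituent on N6, one carbon away from that nitrogen.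

What stands on the right? The product `CCC1=NCN(CC#N)C1` is a single molecule with no formal charges. It holds a five-membered ring of three carbons and two nitrogens.

Which bonds are new, and which are gone? Two bonds form, C4-C5 and C1-N6, and no bond breaks. C5-N6 drops to a single bond. The carbon-nitrogen triple bond of the ylide becomes a ring double bond.

What sits at each atom on the product side? C4 carries the ethyl group and is joined to C5 and, by the double bond, to N8. C1 stands between N8 and N6. N6 carries three carbons: C1, C5 and the carbon of the cyanomethyl group.

The geometries come from B3LYP-D3(BJ)/def2-SVP and stay the same at both levels; all energies are electronic energies in the gas phase; each reaction energy is taken between the separate, relaxed molecules of the two sides. From B3LYP-D3(BJ)/def2-SVP to B3LYP-D3(BJ)/def2-TZVP this step's reaction energy goes from -66.5 kcal/mol to -60.7 kcal/mol; the shift is +5.8 kcal/mol. Within the class, over 45 counted steps, the shift has its median at +5.9 kcal/mol; +5.2 kcal/mol to +7.0 kcal/mol holds eight of ten; this step is among those counted and lies inside that span. As to a further step of the class, its reaction energy at B3LYP-D3(BJ)/def2-SVP plus 5.9 kcal/mol stands for the one at B3LYP-D3(BJ)/def2-TZVP, usually to within 1.1 kcal/mol, that span's farthest reach from its median; it is the shift's spread that the margin measures: how near either level comes to the true value is another matter. This step by the rule: -66.5 kcal/mol plus 5.9 kcal/mol comes to -60.6 kcal/mol; the calculation at B3LYP-D3(BJ)/def2-TZVP has -60.7 kcal/mol, 0.1 kcal/mol away, inside the margin.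

How often such an estimate holds was counted on some computed cases of the class; for further cases it may hold less often.

On the same geometries the more reliable ωB97M-V/def2-TZVP gives this step a reaction energy of -71.3 kcal/mol.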